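I start with the ring of six reacting atoms in `C[c:7]1o[c:2](C)[cH:1][cH:3]1.C[C:5](C1CC1)=[S:8]>>C[C@:7]12O[C@:2](C)([CH:1]=[CH:3]1)[S:8][C@@:5]2(C)C1CC1`: C7, C3, C1, C2, S8 and C5. The step drawn here, read from left to right, is a hetero-Diels-Alder reaction of a diene with a thiocarbonyl compound. I read the structures next. C7 and C2 each carry a methyl group, and both are bonded to the ring oxygen. C5 carries a methyl group and a cyclopropyl group, and it is double-bonded to S8. Two bonds form: C7-C5 and C2-S8. C3-C1 rises to a double bond. C7-C3 drops to a single bond. C1-C2 drops to a single bond. C5-S8 drops to a single bond. The oxygen stays bonded to C7 and C2, so it ends up as a bridge in the product.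

Now the open questions. How high is the saddle point of this step? Does that height stay put when I change the kind of energy? And from where do I count it?

I commit to one convention before any number: unless the sentence names something else, read every energy as electronic energy at ωB97M-V/def2-TZVP on geometries from B3LYP-D3(BJ)/def2-SVP in the gas phase and every barrier as measured from the separated molecules. I begin with the bare electronic energy and find a 13.8 kcal/mol barrier in electronic energy above the separated molecules at ωB97M-V/def2-TZVP//B3LYP-D3(BJ)/def2-SVP in the gas phase. With zero-point energy included, I have a 15.0 kcal/mol barrier in electronic energy with zero-point energy above the separated molecules at ωB97M-V/def2-TZVP//B3LYP-D3(BJ)/def2-SVP in the gas phase. The enthalpy of activation is the difference in enthalpy between the transition state and the starting molecules. Enthalpy gives a 14.3 kcal/mol barrier in enthalpy above the separated molecules at ωB97M-V/def2-TZVP//B3LYP-D3(BJ)/def2-SVP in the gas phase.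

Free energy is my next stop. The harmonic treatment yields a 29.3 kcal/mol barrier in free energy (harmonic, 1 atm) above the separated molecules at ωB97M-V/def2-TZVP//B3LYP-D3(BJ)/def2-SVP in the gas phase. I switch to the treatment of low modes and reach a 29.4 kcal/mol barrier in free energy (low modes after Grimme, 1 atm) above the separated molecules at ωB97M-V/def2-TZVP//B3LYP-D3(BJ)/def2-SVP in the gas phase. Then I change the standard state. The harmonic value becomes a 27.4 kcal/mol barrier in free energy (harmonic, 1 M) above the separated molecules at ωB97M-V/def2-TZVP//B3LYP-D3(BJ)/def2-SVP in the gas phase. The value with treated low modes becomes a 27.5 kcal/mol barrier in free energy (low modes after Grimme, 1 M) above the separated molecules at ωB97M-V/def2-TZVP//B3LYP-D3(BJ)/def2-SVP in the gas phase.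

That leaves the zero. So far I have counted from the separated molecules. Two partners can also begin as a complex. How far apart do these two zeros lie? Counted from the complex of the two partners the barrier in electronic energy at B3LYP-D3(BJ)/def2-SVP in the gas phase is 7.6 kcal/mol higher than counted from the separated molecules. The depth of the complex is no sharp number here: in a double-zeta basis close partners borrow each other's basis functions, and that lowers both the complex and the transition state by a few kcal/mol against the separated molecules. I take the complex as my starting point now. The climb from it comes to a 19.1 kcal/mol barrier in electronic energy above the complex of the two partners at ωB97M-V/def2-TZVP//B3LYP-D3(BJ)/def2-SVP in the gas phase. In free energy with treated low modes, I get a 21.9 kcal/mol barrier in free energy (low modes after Grimme, 1 atm) above the complex of the two partners at ωB97M-V/def2-TZVP//B3LYP-D3(BJ)/def2-SVP in the gas phase.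

Where does the step lead? The calculation gives a reaction energy that comes to 3.5 kcal/mol in electronic energy between the minima at the two ends of the path at B3LYP-D3(BJ)/def2-SVP in the gas phase. The step also has a reaction energy that comes to -3.7 kcal/mol in electronic energy between the minima at the two ends of the path at ωB97M-V/def2-TZVP//B3LYP-D3(BJ)/def2-SVP in the gas phase.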